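`C1C[N+:2]([O-:5])=[CH:8]C1.c1coc([C:9]#[CH:3])n1>>c1coc([C:9]2=[CH:3][C@H:8]3CCC[N:2]3[O:5]2)n1`

`C1C[N+:2]([O-:5])=[CH:8]C1.COC(=O)C[C:9]#[CH:3]>>COC(=O)C[C:9]1=[CH:3][C@@H:8]2CCC[N:2]2[O:5]1`

Read from left to right, both reactions drawn here are of one class: each is a 1,3-dipolar cycloaddition of a nitrone to an alkyne.

The oxazol-2-yl member and the (methoxycarbonyl)methyl member differ in one group: the one on C9 of the alkyne. In the oxazol-2-yl member that group is an oxazole ring, five atoms with one oxygen and one nitrogen, tied to C9 through the carbon between those two atoms. In the (methoxycarbonyl)methyl member it is a methylene carbon on C9 that carries a methyl ester, which puts the ester carbon one atom away from C9. Either way, the group sits directly on an atom that gains a bond. The other alkyne carbon, C3, carries a hydrogen in both members. The nitrone partner is also common to both: a five-membered ring of N2, C8 and three methylene carbons, with a double bond between N2 and C8, and with O5 on N2. N2 bears the plus charge and O5 the minus charge. Two new bonds form: C8-C3 and O5-C9. No bond breaks outright: C8-N2 drops to a single bond, and C3-C9 goes from a triple to a double bond. Each product is a fused bicycle: a new five-membered ring of N2, O5, C9, C3 and C8 shares the C8-N2 bond with the nitrone ring. The varied group stands on C9, next to O5, and C8 is now a stereocentre.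

No structure is optimised anew for the other kind of energy: geometries and harmonic frequencies are those of B3LYP-D3(BJ)/def2-SVP; the level and the medium stay the same throughout: B3LYP-D3(BJ)/def2-SVP, in the gas phase; a barrier means, for both members, the height above the separated molecules; a gap is called only where it is larger than 1.0 kcal/mol; to get the zero-point-corrected energy, the harmonic vibrations' zero-point energy is added to the electronic energy.

In electronic energy the barrier is 6.2 kcal/mol for the oxazol-2-yl member and 4.1 kcal/mol for the (methoxycarbonyl)methyl member: the two lie 2.1 kcal/mol apart, and the (methoxycarbonyl)methyl member has the lower barrier.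

In the zero-point-corrected energy, the oxazol-2-yl member has a barrier of 6.9 kcal/mol and the (methoxycarbonyl)methyl member one of 5.3 kcal/mol: the (methoxycarbonyl)methyl member has the lower barrier, by 1.6 kcal/mol.

The oxazol-2-yl member's barrier moves by +0.7 kcal/mol from electronic energy to the zero-point-corrected energy, the (methoxycarbonyl)methyl member's by +1.2 kcal/mol; taken as the (methoxycarbonyl)methyl member's barrier less the oxazol-2-yl member's, the gap is -2.1 kcal/mol in electronic energy and -1.6 kcal/mol in the zero-point-corrected energy, a move of 0.5 kcal/mol.

With 266 pairs of 274 reactions of this class counted, the sizes of the moves have these medians: 1.2 kcal/mol for a barrier, 0.1 kcal/mol for a gap; for eight of ten gaps the move is 0.3 kcal/mol or less; the order that is called in electronic energy, in 183 pairs, stands in the zero-point-corrected energy in 178, is turned round in none and is too close to call in 5; the count takes in this pair too.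

As for a further pair of this class, the gap in electronic energy carries over to the zero-point-corrected energy as it is, within 0.3 kcal/mol in eight cases of ten; against a gap's 0.1 kcal/mol, a barrier's own median move is 1.2 kcal/mol: twice as much or more; these numbers are on the change of the kind of energy alone, not on how true the harmonic treatment is.

For this pair the gap's move is 0.5 kcal/mol: beyond the 0.3 kcal/mol that covers eight cases of ten; the order of the two holds, with the (methoxycarbonyl)methyl member the lower in electronic energy as in the zero-point-corrected energy.

How often such an estimate holds was counted on some computed cases of the class; for further cases it may hold less often.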